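`C[Si](C)(C)C[CH2:5][C:4][O:3]C`

H5-C4 has to be made and H5-C5 has to be broken in the reaction `C[Si](C)(C)C[CH2:5][C:4][O:3]C>>C[Si](C)(C)C/[CH:5]=[CH:4]/[O:3]C`. The step drawn here, read from left to right, is a 1,2-shift of hydrogen in a singlet carbene.

What is the molecule on the left? It is a carbene, and its carbene carbon is C4. C4 carries two substituents: a methoxy group, bound through O3, and C5. C5 carries H5, one further hydrogen and a methylene group, and that methylene group joins it to a trimethylsilyl group.

What is the molecule on the right? It is an enol ether, with the former H5 now bound to C4. C5-C4 rises to a double bond in the same step. C4 carries the former H5, O3 and C5. C5 carries its one remaining hydrogen, the methylene group and C4.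

The two levels differ in how the energy is computed, not in the structures: the geometries are those of B3LYP-D3(BJ)/def2-SVP; electronic energies in the gas phase are used throughout; a reaction energy is the difference between the reactant and the product, each at its lowest located minimum. This step's reaction energy reads -51.5 kcal/mol at B3LYP-D3(BJ)/def2-SVP and -50.4 kcal/mol at B3LYP-D3(BJ)/def2-TZVP, a shift of +1.1 kcal/mol. Within the class, over 117 counted steps, the shift has a median of +1.5 kcal/mol, eight of ten from +0.7 kcal/mol to +2.2 kcal/mol; this step is among those counted and lies inside that span. As to a further step of the class, add 1.5 kcal/mol to its reaction energy at B3LYP-D3(BJ)/def2-SVP to estimate the one at B3LYP-D3(BJ)/def2-TZVP, allowing 0.8 kcal/mol, that span's farthest reach from its median; it is the shift's spread that the margin measures: how near either level comes to the true value is another matter. On this step: -51.5 kcal/mol plus 1.5 kcal/mol gives -50.0 kcal/mol; the value computed at B3LYP-D3(BJ)/def2-TZVP is -50.4 kcal/mol, 0.4 kcal/mol away, inside the margin.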